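Two new bonds are what you have to make in `O=C1CC[N+:4](=[CH2:7])[N-:1]1.N#CC[N:9]=[CH2:8]>>N#CC[N:9]1[CH2:7][N:4]2CCC(=O)[N:1]2[CH2:8]1`: C7-N9 and N1-C8 form, while C7-N4 and N9-C8 each drop to a single bond. Where do these bonds come from? The molecule `[CH2:7]=[N+:4]1CCC(=O)[N-:1]1` is a five-membered ring with a methylene end. In it C7 sits on N4, which carries the formal positive charge, and N1, bonded to N4, carries the formal negative one. The molecule `[CH2:8]=[N:9]CC#N` offers N9 and C8, joined by a double bond. C7 goes to N9, and C8 goes to N1. The product `N#CCN1CN2CCC(=O)N2C1` has two five-membered rings that share a nitrogen-nitrogen bond.

Now the one change. In this member N9 carries a cyanomethyl group; the other member has a trifluoromethyl group in that place, as in `[CH2:8]=[N:9]C(F)(F)F`, and everything else stays. The group sits directly on N9, one end of the forming bond C7-N9. Its neighbour C8 is one end of the forming bond N1-C8. What does the swap do to the barrier? And does it touch both new bonds alike?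

For the energies, unless something else is named, an energy here is an electronic energy at ωB97M-V/def2-TZVP on geometries from B3LYP-D3(BJ)/def2-SVP in the gas phase, and a barrier is counted from the separated molecules. In the calculation, going from the trifluoromethyl member to the cyanomethyl member raises the barrier in electronic energy above the separated molecules at ωB97M-V/def2-TZVP//B3LYP-D3(BJ)/def2-SVP in the gas phase by 5.2 kcal/mol, from -1.3 kcal/mol to 3.9 kcal/mol.

Now you can look inside the two transition states. The bond orders are of Wiberg's kind, in the IAO basis, at B3LYP-D3(BJ)/def2-SVP. Which bond do you ask about? Take C7-N9, the bond on the atom that carries the group. The share of its change in bond order that C7-N9 has made at the transition state of the cyanomethyl member, 44%, is larger than that at the transition state of the trifluoromethyl member, 25%. And N1-C8, which starts from the neighbour of N9? The share of its change in bond order that N1-C8 has made at the transition state of the trifluoromethyl member, 52%, is larger than that at the transition state of the cyanomethyl member, 41%. Which bond stands further on within each member? C7-N9 and N1-C8 are about equally far along at the transition state of the cyanomethyl member, and at the transition state of the trifluoromethyl member, N1-C8 is further along than C7-N9. Where does each transition state sit on the path? The transition state of the cyanomethyl member is central, and the transition state of the trifluoromethyl member is early. What about the two bonds as a pair? The mean share of their change in bond order that the two forming bonds have made at the transition state of the trifluoromethyl member, 38%, and that at the transition state of the cyanomethyl member, 42%, are about the same. How evenly do they change? The synchronicity at the transition state of the trifluoromethyl member, 0.65, is smaller than that at the transition state of the cyanomethyl member, 0.97.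

Where does the step end? As computed, the reaction energy in electronic energy between the separate, relaxed molecules of the two sides at ωB97M-V/def2-TZVP//B3LYP-D3(BJ)/def2-SVP in the gas phase for the trifluoromethyl member, -39.4 kcal/mol, is lower than that for the cyanomethyl member, -37.0 kcal/mol. Read the barrier once more, now with the method that made the geometries: the barrier in electronic energy above the separated molecules at B3LYP-D3(BJ)/def2-SVP in the gas phase for the cyanomethyl member, 0.4 kcal/mol, is higher than that for the trifluoromethyl member, -4.8 kcal/mol.

Does the barrier go along with the share that C7-N9 has made?

In this pair the lower barrier in electronic energy above the separated molecules at ωB97M-V/def2-TZVP//B3LYP-D3(BJ)/def2-SVP in the gas phase goes with the smaller share of its change in bond order that C7-N9 has made at the transition state.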